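A: The problem is this reaction: `C=[CH:3][CH:9](N)[C:4](=[O:8])[NH:5]C>>N[CH:9]=[C:4]=[O:8].C=[CH:3][NH:5]C`. How high is the barrier, and where between the two sides does the transition state stand? Barriers are counted from the reactant as the data set optimised it on its own; unless something else is named they are given in electronic energy, in the gas phase, at B3LYP-D3/TZVP. The energies are the RGD1 data set's own, at B3LYP-D3/TZVP; the set assigned the saddle point to this reaction with a trained classifier and reports no path followed from it at a DFT level; bond orders and charges are ours, at B3LYP-D3(BJ)/def2-SVP on the data set's geometries.

B: Read the structures for me before any number comes in.

A: The reactant `C=[CH:3][CH:9](N)[C:4](=[O:8])[NH:5]C` is one molecule. C9 carries an amino group, the vinyl carbon C3 and the carbonyl carbon C4. C4 is double-bonded to O8 and single-bonded to N5, which bears a methyl group. The products are `NC=C=O` and `C=CNC`.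

B: Which bonds have to change, then?

A: In the second product C3 is attached to N5, so N5-C3 forms. C9-C3 breaks and N5-C4 breaks, which splits the molecule in two. C9-C4 rises to a double bond in the first product.

B: Four atoms: C3, C9, C4 and N5. Do they make up the ring at the saddle point?

A: Yes, the reacting atoms form a ring of four. In effect N5 and C3 exchange partners across it.

B: What does that ring look like at the saddle point?

A: The calculation gives 1.64 Å for N5-C3 and 1.90 Å for C9-C3 and 1.55 Å for N5-C4 at the transition state.

B: Lengths alone do not tell how far each bond has come. What do we count in?

A: Here charges are IAO charges and bond orders are Wiberg bond orders in the IAO basis, at B3LYP-D3(BJ)/def2-SVP on the data set's geometries. On the new bond, N5-C3 has made 61% of its change in bond order at the transition state. For the two breaking bonds, C9-C3 has made 45% of its change in bond order, and N5-C4 has made 36% of its change in bond order.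

B: How does the new bond stand against each breaking one?

A: N5-C3 is further along than C9-C3 at the transition state, and at the transition state, N5-C4 is less advanced than N5-C3.

B: And what of the bonds that stay, C9-C4 and C4-O8?

A: The calculation finds a bond order of 1.10 for C9-C4 at the transition state and a bond order of 1.86 for C4-O8.

B: Then the position of the saddle point as a whole?

A: On average the three forming and breaking bonds stand at 47% of their change in bond order, and this is a central transition state.

B: Now the height. What does it cost to reach this four-membered ring?

A: The calculation gives a barrier of 95.0 kcal/mol in electronic energy at B3LYP-D3/TZVP in the gas phase (above the reactant as the data set optimised it on its own).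

B: Where do the two products lie?

A: The calculation gives a reaction energy of 46.6 kcal/mol in electronic energy at B3LYP-D3/TZVP in the gas phase (between the molecules of the two sides, each as the data set optimised it on its own).

B: And the way back?

A: For the back reaction it gives a 48.4 kcal/mol reverse barrier in electronic energy at B3LYP-D3/TZVP in the gas phase (above the separate products, each as the data set optimised it on its own).

The answer: a barrier of 95.0 kcal/mol in electronic energy at B3LYP-D3/TZVP in the gas phase (above the reactant as the data set optimised it on its own); a central transition state.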